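Let us put the two partners side by side, at the reactant end, with every bond still as drawn. On the left of the board we have the ketone, `C[C:3](=[O:2])[CH:6](C)C`. On the right we have its small partner, `[NH2+]=[C-:8][NH2:1]`, where C8 sits between two nitrogens and carries a formal negative charge, one nitrogen being formally positive. Across the arrow we draw the enol `C[C:3]([OH:2])=[C:6](C)C` and the formamidine `[H]/[N:1]=[CH:8]\N`.

Now we read off what has to happen. H6 starts on C6, the carbon next to the carbonyl group, and ends on C8. That means C6-H6 breaks and C8-H6 forms. H1 starts on N1 and ends on the carbonyl oxygen. That means H1-N1 breaks and O2-H1 forms. In the ketone skeleton, C3-C6 rises to a double bond and C3-O2 drops to a single bond; in the small partner, C8-N1 rises to a double bond and the bond from C8 to the other nitrogen drops to a single bond. Two hydrogens travel in opposite directions between the same two molecules.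

That leaves us with questions for the board. Do the two hydrogens travel as a pair, or one after the other? Where on the path does the transition state lie? How high is the climb?

Before we walk along, two conventions. For the bonds, by bond order is meant the Wiberg bond order in the IAO basis. For the energies, barriers are counted from the complex of the two partners; unless something else is named they are given in electronic energy, in the gas phase, at B3LYP-D3(BJ)/def2-SVP.

We stop at a place near the start of the stretch and look at both hydrogens, each with its old partner and its new one. In the calculation, 26% into the stretch of the path in which the bonds change, the electronic energy at B3LYP-D3(BJ)/def2-SVP in the gas phase stands at 8.9 kcal/mol above the complex of the two partners; C8-H6 is 1.79 Å long (bond order 0.17), O2-H1 is 1.86 Å long (0.07), C6-H6 is 1.14 Å long (0.71), H1-N1 is 1.02 Å long (0.83).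

Next we ask where the top is. The computed path answers that the transition state comes at 48% of the stretch of the path in which the bonds change. What we want to see close to that place is how H6 is shared between C6 and C8, and where H1 stands between N1 and O2. Just beyond the top, 49% into the stretch of the path in which the bonds change, the electronic energy at B3LYP-D3(BJ)/def2-SVP in the gas phase stands at 15.8 kcal/mol above the complex of the two partners; C8-H6 is 1.35 Å long (bond order 0.56), O2-H1 is 1.72 Å long (0.12), C6-H6 is 1.52 Å long (0.32), H1-N1 is 1.05 Å long (0.76).

Our question about H1 is still open there, and we take one further stop on the product side with our eyes on N1, H1 and O2. At that stop, 75% into that stretch the energy stands at 7.4 kcal/mol; C8-H6 is 1.10 Å long (bond order 0.85), O2-H1 is 1.41 Å long (0.31), C6-H6 is 1.96 Å long (0.05), H1-N1 is 1.18 Å long (0.57).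

Now the question of sequence can be put bond by bond. For the carbon-to-carbon hydrogen, along the path C6-H6 and C8-H6 change together. For the other hydrogen, along the path H1-N1 and O2-H1 change together. Between the two pairs, along the path H1-N1 lags behind C6-H6, and along the path O2-H1 lags behind C8-H6. Does that mean a resting place between the two transfers? According to the profile, along the path the bonds change in one stage.

What remains is the height of the climb. The path we have just walked has a barrier of 16.1 kcal/mol in electronic energy above the complex of the two partners at B3LYP-D3(BJ)/def2-SVP in the gas phase. On the same geometries, the second method yields a barrier of 22.7 kcal/mol in electronic energy above the complex of the two partners at ωB97M-V/def2-TZVP//B3LYP-D3(BJ)/def2-SVP in the gas phase.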